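`COc1ccc([CH:2]=[N+:1]=[N-:9])cc1.FC(F)C[C:8]#[CH:4]>>COc1ccc([C@H:2]2[N:1]=[N:9][CH:4]=[C:8]2CC(F)F)cc1`

`CC(C)(C)OC(=O)[CH:2]=[N+:1]=[N-:9].FC(F)C[C:8]#[CH:4]>>CC(C)(C)OC(=O)[C@H:2]1[N:1]=[N:9][CH:4]=[C:8]1CC(F)F`

Taken from left to right as drawn, each of the two reactions is a 1,3-dipolar cycloaddition of a diazo compound to an alkyne.

The 4-methoxyphenyl member and the tert-butoxycarbonyl member use the same terminal alkyne, whose C4 carries a hydrogen and whose C8 carries a difluoroethyl chain, and in both the diazo unit is made up of C2, N1 and N9. On the left-hand side of each reaction stand two separate molecules: a diazo compound and that alkyne. There, N1 bears a formal plus charge and N9 a formal minus charge. On the right-hand side stands one neutral molecule with a five-membered ring of C2, N1, N9, C4 and C8.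

The right-hand side has two bonds that the left-hand side lacks: C2-C8 and N9-C4. No pair of atoms bonded on the left is parted on the right; what is gone is a share of two multiple bonds. C2-N1, drawn double on the left, is a single bond on the right, and C8-C4, drawn triple on the left, is a double bond on the right.

The one group that is changed is the substituent on C2: a 4-methoxyphenyl ring in the 4-methoxyphenyl member, a tert-butoxycarbonyl group in the tert-butoxycarbonyl member. On both sides it sits directly on C2, an atom whose bonds change: on the left on the diazo carbon, on the right on the ring carbon between N1 and C8.

The level B3LYP-D3(BJ)/def2-SVP and electronic energy are common to the four reaction energies; either member's reaction energy is a difference between the separate, relaxed molecules of the two sides: right-hand side less left-hand side; the structures of reactants and products were optimised once, in the gas phase, and both media use them; two reaction energies within 1.0 kcal/mol of each other are too close to call; otherwise the more negative one is named as the lower.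

In the gas phase, -52.6 kcal/mol is computed as the reaction energy of the 4-methoxyphenyl member, -48.8 kcal/mol as that of the tert-butoxycarbonyl member; the 4-methoxyphenyl member's reaction energy is the lower of the two, by 3.8 kcal/mol.

In a conductor-like polarizable continuum model of acetonitrile the reaction energy of the 4-methoxyphenyl member is -53.3 kcal/mol and that of the tert-butoxycarbonyl member -49.4 kcal/mol: the 4-methoxyphenyl member is lower in reaction energy by 3.9 kcal/mol.

Run the tert-butoxycarbonyl member's reaction forwards and the 4-methoxyphenyl member's backwards, on paper: the energy of that exchange is the tert-butoxycarbonyl member's reaction energy less the 4-methoxyphenyl member's.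

Between the gas phase and the conductor-like model of acetonitrile the shifts in reaction energy are -0.7 kcal/mol for the 4-methoxyphenyl member, -0.6 kcal/mol for the tert-butoxycarbonyl member; the difference between the two changes by 0.1 kcal/mol, from +3.8 kcal/mol to +3.9 kcal/mol.

For 566 counted pairs from 491 reactions of the class, the median shift of a reaction energy is 1.1 kcal/mol in size, the median change of a difference 0.6 kcal/mol; eight in ten differences change by 1.5 kcal/mol or less; of 448 pairs with a lower member in the gas phase, that member is still the lower in the conductor-like model of acetonitrile in 386, the other one in 2, and the call is too close in 60; the pairs counted for the class include this pair.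

If a pair is a new one of this class, estimate the difference in the conductor-like model of acetonitrile by the one in the gas phase; eight times out of ten the two lie within 1.5 kcal/mol; the lower member stays the lower in 386 of 448 pairs that can be ranked; single reaction energies are shifted more, but less than twice as much: 1.1 kcal/mol against 0.6 kcal/mol in the median; the 1.5 kcal/mol reflects how the differences scatter, not how accurate the continuum model is.

This pair's own difference changes by 0.1 kcal/mol between the two settings, within the rule's 1.5 kcal/mol; and the 4-methoxyphenyl member keeps the lower reaction energy from the gas phase to the conductor-like model of acetonitrile.

How often such an estimate holds was counted on some computed cases of the class; for further cases it may hold less often.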